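`COC(=O)[C:2]1=[C:6](c2ncco2)[C@H:10]2[CH:9]=[CH:5][C@@H:4]1[CH2:3][CH2:7]2`

As drawn, the methyl ester group sits on C2 and an oxazole ring, joined through its carbon between nitrogen and oxygen, sits on C6, and these two substituted carbons are the neighbours of the bridgeheads C4 and C10 respectively. With labels on the reacting atoms, the step is `COC(=O)[C:2]1=[C:6](c2ncco2)[C@H:10]2[CH:9]=[CH:5][C@@H:4]1[CH2:3][CH2:7]2>>COC(=O)[c:2]1[c:6](-c2ncco2)[cH:10][cH:9][cH:5][cH:4]1.[CH2:3]=[CH2:7]`. The step drawn here, read from left to right, is a retro-Diels-Alder loss of an alkene from a bicyclooctadiene to an arene. Each bridgehead of the reactant bears one hydrogen and three carbons: C4 holds C2, C5 and C3, and C10 holds C6, C9 and C7. Three bridges link C4 and C10: the substituted pair C2 and C6, joined by a double bond; the pair C5 and C9, each bearing one hydrogen and joined by a double bond as well; and the saturated pair C3 and C7, both methylene carbons. The two bonds that break are C10-C7 and C4-C3, each running from a bridgehead to the saturated bridge. The C3-C7 bond rises to a double bond, and these two carbons make up the ethene on the product side. On that side, C2, C6, C10, C9, C5 and C4 make up the arene ring. The bonds C10-C6, C10-C9, C2-C4 and C4-C5, drawn single in the reactant, and C6-C2 and C5-C9, drawn double there, each appear as an arene ring bond. The arene product is a methyl benzoate with the oxazole ring on the neighbouring ring carbon.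

The energies are electronic, in the gas phase; only the level of the energy changes: the geometries are those of B3LYP-D3(BJ)/def2-SVP; a reaction energy is the difference between the separate, relaxed molecules of the two sides. This step's reaction energy is 1.8 kcal/mol at M06-2X/def2-TZVP and 4.9 kcal/mol at ωB97M-V/def2-TZVP: a shift of +3.1 kcal/mol. Among the 149 steps counted for this class, the same change of level shifts the reaction energy by +3.3 kcal/mol in the median, by +2.9 kcal/mol to +3.8 kcal/mol in eight of ten; this step is among those counted and lies inside that span. For a further step in this class, the estimate of the reaction energy at ωB97M-V/def2-TZVP is the value at M06-2X/def2-TZVP plus 3.3 kcal/mol, with a margin of 0.5 kcal/mol (how far the span above reaches from its median); it is the shift's spread that the margin measures: how near either level comes to the true value is another matter. This step by the rule: 1.8 kcal/mol plus 3.3 kcal/mol comes to 5.1 kcal/mol, where ωB97M-V/def2-TZVP gives 4.9 kcal/mol; the difference, 0.2 kcal/mol, is inside the margin.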